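In `CC(=O)[N-:8]/[N+:4](C)=[N:3]/C(F)F.CO[C:2]#[CH:9]>>CO[C:2]1=[CH:9][N:3](C(F)F)[N:4](C)[N:8]1C(C)=O`, an acetyl group sits on N8, a difluoromethyl group on N3 and a methoxy group on C2. The step drawn here, read from left to right, is a 1,3-dipolar cycloaddition of an azimine to an alkyne. The azimine `CC(=O)[N-:8]/[N+:4](C)=[N:3]/C(F)F` is a chain of three nitrogens. N8, at one end, carries the formal negative charge. N4, in the middle, carries the formal positive charge and a methyl group, and a double bond joins it to N3 at the other end. The alkyne `[CH:9]#[C:2]OC` has a triple bond between C2 and C9, and C9 bears the alkyne's one hydrogen. Two bonds form: N3-C9 joins the difluoromethyl-bearing nitrogen to the hydrogen-bearing carbon, and N8-C2 joins the acetyl-bearing nitrogen to the methoxy-bearing carbon. N3-N4 drops to a single bond. C9-C2 is a double bond in the product `CO[C:2]1=[CH:9][N:3](C(F)F)[N:4](C)[N:8]1C(C)=O`. That product is a neutral five-membered ring of C2, C9, N3, N4 and N8, and both formal charges are gone. Every barrier is taken from the separated molecules; all barriers rest on electronic energies from B3LYP-D3(BJ)/def2-SVP; nothing was optimised in a solvent model: the gas-phase geometries are kept, and the energy in such a model is computed on them as they are. This step's barrier is 6.3 kcal/mol in the gas phase and 9.2 kcal/mol in a conductor-like polarizable continuum model of acetonitrile, and the shift is +2.9 kcal/mol. Among the steps counted for the class, 406 in all, this change of medium moves the barrier by +3.6 kcal/mol in the median; +1.4 kcal/mol to +5.9 kcal/mol covers eight of ten steps; this step is one of the counted; it lies within that span. As for a further step of this class, its barrier in the gas phase plus 3.6 kcal/mol stands for the one in the conductor-like model of acetonitrile, plus or minus 2.3 kcal/mol, the farthest that the span runs from its median; the margin tells how well the one medium's barrier can stand in for the other's, nothing on the continuum model's accuracy; the margin of this class is larger than half of its median shift (2.3 kcal/mol against 3.6 kcal/mol): in eight of ten counted steps the barrier shifts the same way, by +1.4 kcal/mol at one end and +5.9 kcal/mol at the other. On the present step 6.3 kcal/mol plus 3.6 kcal/mol comes out at 9.9 kcal/mol; the barrier computed in the conductor-like model of acetonitrile is 9.2 kcal/mol; the two lie 0.7 kcal/mol apart, inside the margin; had nothing been added, 2.9 kcal/mol would lie between the two. With the geometries unchanged, a better level, ωB97M-V/def2-TZVP, gives this step a gas-phase barrier of 14.3 kcal/mol.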